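In `C[Si](C)(C)C[C@@H:1]([C:5]#[CH:8])[O:7][CH:3]=[CH2:6]` the carbon C1 carries four different things: a hydrogen, the methylene group that leads to the trimethylsilyl group, the ethynyl unit made of C5 and C8, and the ether oxygen O7. On the other side of O7 stands a vinyl group, C3 and its terminal methylene C6. Neither the alkyne end C8 nor the vinyl end C6 bears anything but hydrogen. Counting from C6 through C3, O7, C1 and C5 to C8 gives a chain of six atoms whose two ends are unbonded. The product `C[Si](C)(C)C[CH:1]=[C:5]=[CH:8][CH2:6][CH:3]=[O:7]` shows what must happen. C6-C8 forms and O7-C1 breaks. C3-O7 rises to a double bond, that of an aldehyde, while C6-C3 drops to a single bond. C1-C5 rises to a double bond, and the triple bond C5-C8 is drawn as a double bond in the product, so an allene runs from C1 over C5 to C8. At the transition state the reacting atoms form a ring of six atoms.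

From the structures the forecaster expected a single cyclic shift, with bond making and bond breaking coupled in one stage. The forecaster reasoned that the oxygen would take on carbonyl character only as its bond to C1 lengthened, so that the growing carbonyl should pull the cleavage along. It reasoned from this that C6-C8 would change before O7-C1. The forecaster thought that the overall change should release energy, because a strong carbonyl would replace a carbon-oxygen single bond and an alkyne would be traded for an allene. It therefore expected an early transition state. For the height of the barrier the forecaster assumed that an unactivated alkyne should react less easily than an allyl partner, and it thought that the silyl-bearing group next to C1 could ease the cleavage somewhat.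

The path is now followed from the reactant end, with attention to the two ends of the chain and to the ether bond. Two conventions apply: energies are given in electronic energy at B3LYP-D3(BJ)/def2-SVP in the gas phase, unless something else is named, and a barrier is counted from the minimum at the reactant end of the path, and bond orders are Wiberg bond orders in the IAO basis. The place to look at the start is the gap between C6 and C8 and the ether bond at C1: 3% into the stretch of the path in which the bonds change, the electronic energy at B3LYP-D3(BJ)/def2-SVP in the gas phase stands at 13.6 kcal/mol above the minimum at the reactant end of the path; C6-C8 is 2.73 Å long (bond order 0.04), O7-C1 is 1.49 Å long (0.85). The next matter is the top of the path, where the calculation finds a 23.9 kcal/mol barrier in electronic energy above the minimum at the reactant end of the path at B3LYP-D3(BJ)/def2-SVP in the gas phase. A single-point energy on the same geometries yields a 29.0 kcal/mol barrier in electronic energy above the minimum at the reactant end of the path at ωB97M-V/def2-TZVP//B3LYP-D3(BJ)/def2-SVP in the gas phase. On the height, the blind forecast of 28.0 kcal/mol for the barrier in electronic energy above the minimum at the reactant end of the path at B3LYP-D3(BJ)/def2-SVP in the gas phase lies 4.1 kcal/mol over the calculated value. The location of the top along the path comes next: the transition state comes at 40% of the stretch of the path in which the bonds change. The blind forecast that the transition state would be early holds: judged by how far the bond changes have come, the transition state is early. Beyond the top the same two distances are worth a second look: 73% into the stretch of the path in which the bonds change, the electronic energy at B3LYP-D3(BJ)/def2-SVP in the gas phase stands at 7.5 kcal/mol above the minimum at the reactant end of the path; C6-C8 is 1.85 Å long (bond order 0.76), O7-C1 is 2.13 Å long (0.13). Regarding the number of stages, the blind forecast that the path would run in one stage holds: the path runs in one stage. What remains is the sequence of the two bonds. In the calculation O7-C1 reaches half of its change at 42% of the stretch of the path in which the bonds change, and C6-C8 reaches half of its change at 54% of that stretch. The blind forecast that C6-C8 would change before O7-C1 along the path is one that the numbers lean against: they put O7-C1 ahead, though not by enough on every measure for a firm call.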